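I start with the drawing: `C[C:5]#[N+:3][S-:9].C[C:1](C)=[CH:8]OC(F)(F)F>>C[C:5]1=[N:3][S:9][C:1](C)(C)[C@@H:8]1OC(F)(F)F`. C5 carries one methyl group and is bonded to N3. S9 is bonded to N3 as well. C1 carries two methyl groups. C8 carries one hydrogen and an oxygen, and that oxygen bears the trifluoromethyl group. As drawn, from left to right, this step is a 1,3-dipolar cycloaddition of a nitrile sulfide to an alkene. Partner A is `C[C:5]#[N+:3][S-:9]`, which bears N3, C5 and S9, and partner B is `C[C:1](C)=[CH:8]OC(F)(F)F`, which bears C1 and C8.

Now I list the bond changes. C5-C8 forms. S9-C1 forms. C8-C1 drops to a single bond. C5-N3 is drawn triple on the left and double on the right. The product ring has five atoms. That is my map, and I commit to it.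

What could the structures alone promise? The forecaster reasoned that the oxygen on C8 would push density onto C1. The forecaster judged C5 to be the more electrophilic end of the dipole. The forecaster argued that the sulfur end could tolerate a large separation. It reasoned that the stiffer carbon-carbon contact would have to develop more. It expected C5-C8 to be further along than S9-C1 at the transition state. The forecaster expected a definite length for each forming bond, with S9-C1 the longer of the two. It reasoned that a reactive dipole and an electron-rich alkene would keep the electronic barrier down. It expected the cost of bringing two molecules together to add to the free energy. The forecaster concluded with a single expected value for the free-energy barrier.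

Now I go to the saddle point. It has a single imaginary frequency of 415i cm-1. The optimised structure has C5-C8 at 2.19 Å and S9-C1 at 2.78 Å at the transition state. For the carbon-carbon contact, the forecast of 2.22 Å for C5-C8 was 0.03 Å too long, which counts as a hit. On the sulfur side, the forecast of 2.65 Å for S9-C1 was 0.13 Å too short, which counts as a hit.

Next I ask how far the bonds have come. The charges are IAO charges and the bond orders are of Wiberg's kind, in the IAO basis, at B3LYP-D3(BJ)/def2-SVP. The forming bonds stand at a C5-C8 bond order of 0.30 at the transition state and an S9-C1 bond order of 0.25. The drawn multiple bonds stand at a C5-N3 bond order of 2.19 and a C8-C1 bond order of 1.55. C5-C8 has made 31% of its change in bond order, and S9-C1 has made 27% of its change in bond order. The blind forecast that C5-C8 would be further along than S9-C1 at the transition state stays open: the calculation does not settle it. This is an early transition state. Along the path the bonds change in one stage.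

How high is the pass? The level is B3LYP-D3(BJ)/def2-TZVP//B3LYP-D3(BJ)/def2-SVP in the gas phase and the energies are given in free energy (harmonic, 1 M), unless something else is named; a barrier is counted from the separated molecules. The calculation gives a 22.1 kcal/mol barrier in free energy (harmonic, 1 M) above the separated molecules at B3LYP-D3(BJ)/def2-TZVP//B3LYP-D3(BJ)/def2-SVP in the gas phase. The blind forecast of 22.0 kcal/mol for the barrier in free energy (harmonic, 1 M) above the separated molecules at B3LYP-D3(BJ)/def2-TZVP//B3LYP-D3(BJ)/def2-SVP in the gas phase was 0.1 kcal/mol too low, which counts as a hit.

What does it cost to bend each partner into shape? The electronic distortion energy of partner A at B3LYP-D3(BJ)/def2-SVP in the gas phase, 15.8 kcal/mol, is larger than that of partner B, 10.1 kcal/mol. The 15.8 kcal/mol of electronic energy to distort partner A, the 10.1 kcal/mol of electronic energy to distort partner B and the electronic interaction energy of -18.2 kcal/mol between them add up to the barrier of 7.7 kcal/mol in electronic energy above the separated molecules at B3LYP-D3(BJ)/def2-SVP in the gas phase. Next I check the frontier orbitals of the two partners. The gap from the HOMO of partner B to the LUMO of partner A at B3LYP-D3(BJ)/def2-SVP, 6.6 eV, is larger than the gap from the HOMO of partner A to the LUMO of partner B at B3LYP-D3(BJ)/def2-SVP, 5.9 eV.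

Where does the step end? It closes with a reaction energy of -21.4 kcal/mol in free energy (harmonic, 1 M) between the separate, relaxed molecules of the two sides at B3LYP-D3(BJ)/def2-TZVP//B3LYP-D3(BJ)/def2-SVP in the gas phase. This step's reaction energy is better taken from ωB97M-V/def2-TZVP, which on the same geometries gives -32.6 kcal/mol in free energy.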